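The forecaster could see the drawn reaction, `[H]/N=[C:6](N)/[C:4](C)=[CH:9]\[O:1]O>>C[C:4]#[CH:9].[H]/N=[C:6](\N)[O:1]O`, and it was told which bonds change, at which level and in which medium. It could see no number from the calculation: no energy, no length, no bond order.

The drawing itself is plain enough to read. C6 carries two nitrogens, one doubly bonded and one as an amino group, and it is tied to C4. C4 bears a methyl group and a double bond to C9. C9 has one hydrogen and holds O1, the inner oxygen of a hydroperoxy group. On the product side, the three-carbon fragment has left as `[CH:9]#[C:4]C`, and the oxygen chain has moved over to C6 in `[H]/N=[C:6](\N)[O:1]O`. So C6-O1 forms, C6-C4 breaks, C9-O1 breaks, and C4-C9 goes from the double bond to the triple bond of the alkyne. C6, C4, C9 and O1 make up a ring of four atoms at the transition state.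

The forecaster pictured a four-centre fragmentation in which the hydroperoxy oxygen would shift from C9 to C6 as the alkyne left. It argued that orbital symmetry would disfavour such a path. The forecaster reasoned that two strong bonds would have to weaken at once, with only one new single bond and one new pi bond forming in compensation. It thought the two nitrogens on C6 should help somewhat by opening that carbon to attack by O1, but it judged that they could not make the step easy. The forecaster reasoned that turning a conjugated starting material into an alkyne would be strongly uphill. It judged that the peroxy product would not be especially stabilised. The forecaster concluded that the step would be endothermic and that the transition state would lie late. At that point it expected C6-O1 to be already short and C9-O1 to be stretched. The forecaster guessed a number for each of these two lengths, and it guessed one for the barrier.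

Now for the computed energies and structures. Energies are given in electronic energy at ωB97M-V/def2-TZVP//B3LYP-D3(BJ)/def2-SVP in the gas phase, unless something else is named, and a barrier is counted from the minimum at the reactant end of the path. How high is the step? In the calculation, on the geometries optimised at B3LYP-D3(BJ)/def2-SVP, the saddle point's and those of the minima on both sides, the barrier in electronic energy above the minimum at the reactant end of the path in the gas phase comes to 97.0 kcal/mol at B3LYP-D3(BJ)/def2-SVP, 96.5 kcal/mol at M06-2X/def2-TZVP and 94.2 kcal/mol at ωB97M-V/def2-TZVP. The blind forecast of 57.0 kcal/mol for the barrier in electronic energy above the minimum at the reactant end of the path at ωB97M-V/def2-TZVP//B3LYP-D3(BJ)/def2-SVP in the gas phase came out 37.2 kcal/mol too low. The step as a whole comes with a 27.3 kcal/mol reaction energy in electronic energy between the minima at the two ends of the path at ωB97M-V/def2-TZVP//B3LYP-D3(BJ)/def2-SVP in the gas phase.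

Next, the geometry, starting with the bond that O1 must leave. C9-O1 breaks in this step. The path begins with C9-O1 at 1.33 Å at the reactant end of the path, and the saddle point has C9-O1 at 1.79 Å at the transition state. The forecast of 1.88 Å for C9-O1 came out 0.09 Å too long, which counts as a hit. C6-O1 is the one new bond that closes. The path ends with C6-O1 at 1.36 Å at the product end of the path, and the optimised saddle point has C6-O1 at 1.57 Å at the transition state. The forecast of 1.92 Å for C6-O1 came out 0.35 Å too long. C6-C4 is the other bond that breaks. The calculation starts this one with C6-C4 at 1.48 Å at the reactant end of the path and brings it to C6-C4 at 2.04 Å at the transition state.

Lengths alone leave open how far each bond has come, so bond orders are the next thing to look at. The charges are IAO charges and the bond orders are of Wiberg's kind, in the IAO basis, at B3LYP-D3(BJ)/def2-SVP. The saddle point carries a C6-O1 bond order of 0.70 at the transition state and a C9-O1 bond order of 0.45. The bond order of C9-O1 at the transition state, 0.45, is larger than that of C6-C4, 0.36. For the two alkyne carbons, the same structure has a C4-C9 bond order of 2.22 at the transition state.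

How far along the path does that place the saddle point? C6-O1 stands at 67% of its change in bond order, C6-C4 stands at 66% of its change in bond order and C9-O1 stands at 61% of its change in bond order. On average the three forming and breaking bonds stand at 65% of their change in bond order. The blind forecast that the transition state would be late holds: this is a late transition state.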